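How high is the barrier for this ring closure, given that one saddle point can be quoted as several different numbers?

Let us begin with the drawing, and read it slowly: `c1cc(-c2ccncc2)[n:1][c:3]([N:8]=[N+:6]=[N-:7])c1>>c1cc(-c2ccncc2)[n:1]2[n:7][n:6][n:8][c:3]2c1`. The azide group sits on C3, and C3 is bonded directly to the ring nitrogen N1. A pyridyl group sits on the ring carbon at the other side of N1. The azide chain runs from N8 through N6 to the terminal N7. On the right of the arrow, N1-N7 is a new bond. The product carries a five-membered ring fused to the six-membered one. The step drawn here, read from left to right, is an azide-tetrazole ring closure.

Before any calculation, what might you say from the structures alone? The forecaster reasoned that a rotation about C3-N8 would bring N7 within reach of the lone pair on N1. The forecaster expected the cost to lie in bending the azide and in pyramidalizing the nitrogens. It reasoned that the pyridyl group would make N1 somewhat less nucleophilic and would lift the barrier a little. The forecaster judged that the closed form would lie below the open azide. It thought a new sigma bond and a second ring would favour that side, and that the pyridyl group would temper the gain.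

Now we need a convention: energies are given in electronic energy at ωB97M-V/def2-TZVP//B3LYP-D3(BJ)/def2-SVP in the gas phase, unless something else is named, and a barrier is counted from the reactant at its lowest located minimum. For this ring closure the calculation finds a 20.2 kcal/mol barrier in electronic energy above the reactant at its lowest located minimum at ωB97M-V/def2-TZVP//B3LYP-D3(BJ)/def2-SVP in the gas phase. The blind forecast of 22.0 kcal/mol for the barrier in electronic energy above the reactant at its lowest located minimum at ωB97M-V/def2-TZVP//B3LYP-D3(BJ)/def2-SVP in the gas phase lies 1.8 kcal/mol over the calculated value and counts as a hit.

Your question was about where the count begins, so let us look there next. The path has a minimum of its own at its reactant end, and a count can start from that point. Counted that way, the path has a 20.2 kcal/mol barrier in electronic energy above the minimum at the reactant end of the path at ωB97M-V/def2-TZVP//B3LYP-D3(BJ)/def2-SVP in the gas phase.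

Now keep the structures as they are and vary the method applied to them. With the saddle point and the minima on both sides kept as optimised at B3LYP-D3(BJ)/def2-SVP, the barrier in electronic energy above the reactant at its lowest located minimum in the gas phase comes to 21.1 kcal/mol at B3LYP-D3(BJ)/def2-SVP, 20.5 kcal/mol at B3LYP-D3(BJ)/def2-TZVP, 23.6 kcal/mol at M06-2X/def2-TZVP, 21.0 kcal/mol at ωB97X-D/6-311+G(d,p) and 20.2 kcal/mol at ωB97M-V/def2-TZVP. Take the changes one at a time. For the basis set, in electronic energy in the gas phase, the change from B3LYP-D3(BJ)/def2-SVP to B3LYP-D3(BJ)/def2-TZVP//B3LYP-D3(BJ)/def2-SVP moves the barrier, counted from the reactant at its lowest located minimum, by 0.6 kcal/mol, which counts as about the same. A second comparison: in electronic energy in the gas phase, the change from B3LYP-D3(BJ)/def2-SVP to M06-2X/def2-TZVP//B3LYP-D3(BJ)/def2-SVP raises the barrier, counted from the reactant at its lowest located minimum, by 2.4 kcal/mol. And a third: in electronic energy in the gas phase, the change from B3LYP-D3(BJ)/def2-SVP to ωB97X-D/6-311+G(d,p)//B3LYP-D3(BJ)/def2-SVP moves the barrier, counted from the reactant at its lowest located minimum, by 0.2 kcal/mol, which counts as about the same.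

Finally, where does the step lead? The path ends with a -2.0 kcal/mol reaction energy in electronic energy between the minima at the two ends of the path at ωB97M-V/def2-TZVP//B3LYP-D3(BJ)/def2-SVP in the gas phase. The geometry's own level gives a 3.8 kcal/mol reaction energy in electronic energy between the minima at the two ends of the path at B3LYP-D3(BJ)/def2-SVP in the gas phase. The separate molecules give a -1.9 kcal/mol reaction energy in electronic energy between the separate, relaxed molecules of the two sides at ωB97M-V/def2-TZVP//B3LYP-D3(BJ)/def2-SVP in the gas phase. On the reaction energy, the blind forecast of -5.0 kcal/mol for the reaction energy in electronic energy between the separate, relaxed molecules of the two sides at ωB97M-V/def2-TZVP//B3LYP-D3(BJ)/def2-SVP in the gas phase lies 3.1 kcal/mol under the calculated value.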